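`[CH2:7]=[N+:8]=[N-:4].CC/[CH:5]=[CH:3]/[N+](=O)[O-]>>CC[C@H:5]1[N:4]=[N:8][CH2:7][C@@H:3]1[N+](=O)[O-]`

`[CH2:7]=[N+:8]=[N-:4].CO/[CH:5]=[CH:3]/[N+](=O)[O-]>>CO[C@@H:5]1[N:4]=[N:8][CH2:7][C@H:3]1[N+](=O)[O-]`

As drawn, from left to right, either reaction is a 1,3-dipolar cycloaddition of a diazo compound to an alkene.

The one change between the two structures is the group on C5: the ethyl member carries an ethyl group there, joined through carbon, and the methoxy member a methoxy group, joined through oxygen. C5 is itself a reacting atom, one of the two alkene carbons, and it gains a bond in the reaction. The partner common to both members is diazomethane, a chain of three atoms with C7 as its methylene end, N8 in the centre with a formal positive charge, and N4 at the other end with a formal negative charge. The second molecule in each member is an alkene with a double bond between C3 and C5; C3 carries a nitro group and one hydrogen, and C5 carries the varied group and one hydrogen. Two bonds form in both members: C7-C3 and N4-C5. No bond breaks; C3-C5 drops to a single bond, and C7-N8 drops to a single bond. The products are five-membered rings of C3, C5, N4, N8 and C7, with a double bond between N4 and N8, the nitro group on C3 and the ethyl or methoxy group on C5; each is drawn with a defined configuration at C3 and C5.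

The zero of both barriers is the separated molecules; both kinds of energy rest on the geometries computed at B3LYP-D3(BJ)/def2-SVP, and the harmonic frequencies are computed there too; the barriers are given at B3LYP-D3(BJ)/def2-SVP, in the gas phase, all of them; which barrier is the lower is said only for gaps over 1.0 kcal/mol; a free energy here means 298.15 K and an ideal gas at 1 atm for every molecule; from two separated molecules a barrier in free energy also counts the free motion that is lost when the two move as one at the saddle point, which the electronic energy leaves out. The ethyl member comes to a barrier of 9.6 kcal/mol in electronic energy, the methoxy member to one of 13.7 kcal/mol: the ethyl member has the lower barrier, by 4.1 kcal/mol. In free energy one finds a barrier of 23.2 kcal/mol for the ethyl member and of 26.5 kcal/mol for the methoxy member; the gap is 3.3 kcal/mol, and the lower barrier is the ethyl member's. The barriers move by +13.6 kcal/mol for the ethyl member and by +12.8 kcal/mol for the methoxy member between electronic energy and free energy; the methoxy member's barrier less the ethyl member's makes a gap of +4.1 kcal/mol before the change and of +3.3 kcal/mol after, a move of 0.8 kcal/mol. With 124 pairs of 143 reactions of this class counted, the sizes of the moves have these medians: 13.7 kcal/mol for a barrier, 0.5 kcal/mol for a gap; for eight of ten gaps the move is 1.0 kcal/mol or less; among the 103 pairs with a called gap in electronic energy the order is the same in free energy for 100, the other way round for none and too close to call for 3; the count takes in this pair too. With a further pair of the class in view, the gap in free energy is usually found within 1.0 kcal/mol of the gap in electronic energy; a single barrier is another matter: its median move, 13.7 kcal/mol, is at least twice the gap's, 0.5 kcal/mol; these numbers are on the change of the kind of energy alone, not on how true the harmonic treatment is. With 0.8 kcal/mol, the move of this pair's gap lies within the allowance of 1.0 kcal/mol; the ethyl member has the lower barrier in electronic energy and in free energy alike: the order holds.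

How often such an estimate holds was counted on some computed cases of the class; for further cases it may hold less often.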